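In `C[C:2](C)(c1ccccc1)[C:5](=O)[N-:1][Br:4]>>C[C:2](C)(c1ccccc1)[N:1]=[C:5]=O.[Br-:4]`, C2 carries two methyl groups and a phenyl ring, C5 is the carbonyl carbon bonded to C2, and N1 bears the negative charge and the bromine atom Br4. The step drawn here, read from left to right, is a Hofmann rearrangement of an N-haloamide anion to an isocyanate and a halide ion. The drawing itself tells what has to change: C2-N1 forms, C2-C5 breaks and N1-Br4 breaks, while C5-N1 rises to a double bond.

The drawing leaves the height of the step open. How high is the saddle point that links these structures? Does one number answer that? A sceptic wants to know what kind of energy is meant and from which zero it is counted, before accepting any figure as the barrier.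

The level is ωB97M-V/def2-TZVP//B3LYP-D3(BJ)/ma-def2-SVP (with p functions on hydrogen) in a conductor-like polarizable continuum model of water, the energies are given in electronic energy and a barrier is counted from the reactant at its lowest located minimum, unless something else is named; the geometries were optimised in that medium too. On that footing the step has a barrier of 21.3 kcal/mol at ωB97M-V/def2-TZVP//B3LYP-D3(BJ)/ma-def2-SVP (with p functions on hydrogen) in a conductor-like polarizable continuum model of water, in electronic energy, above the reactant at its lowest located minimum.

That figure is bare electronic energy. What has to be known next is what the vibrations do to it. With zero-point energy included, the step has a barrier of 19.5 kcal/mol at ωB97M-V/def2-TZVP//B3LYP-D3(BJ)/ma-def2-SVP (with p functions on hydrogen) in a conductor-like polarizable continuum model of water, in electronic energy with zero-point energy, above the reactant at its lowest located minimum.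

The enthalpy of activation is the difference in enthalpy between the transition state and the reactant, with the zero-point and thermal terms included. Here the step shows a barrier of 19.9 kcal/mol at ωB97M-V/def2-TZVP//B3LYP-D3(BJ)/ma-def2-SVP (with p functions on hydrogen) in a conductor-like polarizable continuum model of water, in enthalpy, above the reactant at its lowest located minimum.

What about free energy? The harmonic treatment brings a barrier of 17.9 kcal/mol at ωB97M-V/def2-TZVP//B3LYP-D3(BJ)/ma-def2-SVP (with p functions on hydrogen) in a conductor-like polarizable continuum model of water, in free energy (harmonic, 1 atm), above the reactant at its lowest located minimum. Does the handling of the low modes matter? Treating them differently, the calculation arrives at a barrier of 18.6 kcal/mol at ωB97M-V/def2-TZVP//B3LYP-D3(BJ)/ma-def2-SVP (with p functions on hydrogen) in a conductor-like polarizable continuum model of water, in free energy (low modes after Grimme, 1 atm), above the reactant at its lowest located minimum.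

The standard state still has to be checked. The harmonic treatment then brings a barrier of 17.9 kcal/mol at ωB97M-V/def2-TZVP//B3LYP-D3(BJ)/ma-def2-SVP (with p functions on hydrogen) in a conductor-like polarizable continuum model of water, in free energy (harmonic, 1 M), above the reactant at its lowest located minimum. The treatment of the low modes brings a barrier of 18.6 kcal/mol at ωB97M-V/def2-TZVP//B3LYP-D3(BJ)/ma-def2-SVP (with p functions on hydrogen) in a conductor-like polarizable continuum model of water, in free energy (low modes after Grimme, 1 M), above the reactant at its lowest located minimum.

One question remains: where does the count begin? Every figure so far starts from the reactant at its lowest located minimum. The path has a minimum of its own at its reactant end. The step then has a barrier of 20.3 kcal/mol at ωB97M-V/def2-TZVP//B3LYP-D3(BJ)/ma-def2-SVP (with p functions on hydrogen) in a conductor-like polarizable continuum model of water, in electronic energy, above the minimum at the reactant end of the path.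

Where does the step lead? What has to be known is the energy of the end of the path against its start.

The step has a -47.1 kcal/mol reaction energy at B3LYP-D3(BJ)/ma-def2-SVP (with p functions on hydrogen) in a conductor-like polarizable continuum model of water, in electronic energy, between the minima at the two ends of the path.

The step shows a -44.2 kcal/mol reaction energy at ωB97M-V/def2-TZVP//B3LYP-D3(BJ)/ma-def2-SVP (with p functions on hydrogen) in a conductor-like polarizable continuum model of water, in electronic energy, between the minima at the two ends of the path.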